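Look at the starting molecule with me, `C[O:1][C:9]1(N)C[NH:7][CH2:4]1`. You see a four-membered ring made of C9, a methylene carbon, the nitrogen N7 and the methylene carbon C4. On C9 sit two further groups: an amino group and a methoxy group, the latter bound through O1. Now look at the product, `C[O:1][CH2:4][C@:9]1(N)C[NH:7]1`. The ring there has three members: C9, a methylene carbon and N7. C4 has left the ring and hangs on C9 as a side arm, and it now carries the methoxy oxygen O1.

Which bonds must change to get from one drawing to the other? Read them off. C9-O1 breaks and C4-N7 breaks. C9-N7 forms and C4-O1 forms. In words, the methoxy group and the ring nitrogen trade places across the bond that joins C9 and C4, and that bond itself stays. The four reacting atoms C9, O1, C4 and N7 form a ring of four atoms at the transition state.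

How high is the climb for such a swap? A convention comes before the number: what follows is electronic energy at ωB97M-V/def2-TZVP on geometries from B3LYP-D3(BJ)/def2-SVP in the gas phase wherever nothing else is named, with each barrier counted from the minimum at the reactant end of the path. For this reaction the calculation finds a barrier of 79.2 kcal/mol in electronic energy above the minimum at the reactant end of the path at ωB97M-V/def2-TZVP//B3LYP-D3(BJ)/def2-SVP in the gas phase. And where does the product end lie? The two minima are separated by a reaction energy of 2.3 kcal/mol in electronic energy between the minima at the two ends of the path at ωB97M-V/def2-TZVP//B3LYP-D3(BJ)/def2-SVP in the gas phase.

Now put yourself in the position of someone who has only the drawings. What is there to lean on? A class of related reactions.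

The class is defined by the bonds that form and break (C9-N7 and C4-O1 form, and C9-O1 and C4-N7 break), by one reactant molecule and by the RGD1 data set, computed anew at B3LYP-D3(BJ)/def2-SVP; nothing else is shared by rule. The numbers of the class are counted over the 52 reactions of this class from the RGD1 data set that we have computed anew, each with a path of our own that joins its two ends.

The anchor that this set offers is a median barrier of the class of 80.5 kcal/mol in electronic energy above the minimum at the reactant end of the path. What does the card say for our case? Here the class card's estimate of 80.6 kcal/mol for the barrier in electronic energy above the minimum at the reactant end of the path at ωB97M-V/def2-TZVP//B3LYP-D3(BJ)/def2-SVP in the gas phase, made without this reaction, came out 1.4 kcal/mol too high. How good is this way of estimating over the set? The test yields a mean absolute error of 4.8 kcal/mol for the card's own estimate of the barrier in electronic energy (the median of the other members), each member left out in turn, and for 31% of the members the left-out estimate lies within two kcal/mol of the calculated barrier.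

The lengths come next, and you can ask the same of them. Begin with the methoxy oxygen and its two partners. For the old bond, the class card's estimate of 2.32 Å for C9-O1 at the transition state, made without this reaction, came out 0.13 Å too short, and for the new one, the class card's estimate of 2.27 Å for C4-O1 at the transition state, made without this reaction, came out 0.19 Å too long. In the optimised saddle point itself, C9-O1 at the transition state, 2.45 Å, is longer than C4-O1, 2.08 Å. The spread of the set for the old bond includes a 90th-percentile C9-O1 length of 2.44 Å at the transition states of the class.

Then the nitrogen and its two partners. For the closing bond of the small ring, the class card's estimate of 1.69 Å for C9-N7 at the transition state, made without this reaction, came out 0.29 Å too short, and the set itself has a 10th-percentile C9-N7 length of 1.56 Å at the transition states of the class. For the bond that opens the old ring, the class card's estimate of 1.68 Å for C4-N7 at the transition state, made without this reaction, came out 0.11 Å too short. The saddle point of this reaction has C9-N7 at 1.98 Å at the transition state and C4-N7 at 1.79 Å.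

How far has each bond come at that point? One definition is needed: bond orders are Wiberg bond orders in the IAO basis, at B3LYP-D3(BJ)/def2-SVP. By that measure C9-O1 is further along than C9-N7 at the transition state, and C9-O1 is further along than C4-N7 at the transition state. Of the two new bonds, at the transition state, C9-N7 and C4-O1 are about equally far along. And where along the path does the saddle point stand? By the computed geometry this is a central transition state.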